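How high is the barrier of the step below, and from what is it counted? In `N#Cc1cccc([N:7]=[N+:9]=[N-:4])c1.O=C(C(F)(F)F)[CH:2]=[CH2:6]>>N#Cc1cccc([N:7]2[N:9]=[N:4][C@@H:2](C(=O)C(F)(F)F)[CH2:6]2)c1`, N7 of the azide carries a phenyl ring with a cyano group meta to it, N9 is the central nitrogen and N4 the terminal one. On the alkene, C2 carries the ketone carbonyl group, whose carbon holds the trifluoromethyl group, and C6 is the methylene end. N7-C6 and N4-C2 are the new bonds, and they close a ring of five atoms in the product. C6-C2 drops to a single bond, and so does N7-N9. The step drawn here, read from left to right, is a 1,3-dipolar cycloaddition of an azide to an alkene.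

The forecaster expected the trifluoromethyl ketone to lower the empty orbital of the alkene. It reasoned that donation from the azide into the alkene should carry the bonding. The forecaster judged the cyano group to matter less than that activation. It expected a barrier brought down by that activation. Two strong new sigma bonds and a stable five-membered ring should make the step exothermic. One nitrogen-nitrogen double bond should also stay in the ring.

The first thing to settle is the height of the saddle point. Here what follows is electronic energy at ωB97M-V/def2-TZVP on geometries from B3LYP-D3(BJ)/def2-SVP in the gas phase, with each barrier counted from the separated molecules, wherever nothing else is named. The calculation gives a 15.1 kcal/mol barrier above the separated molecules, in electronic energy at ωB97M-V/def2-TZVP//B3LYP-D3(BJ)/def2-SVP in the gas phase. The blind forecast of 16.0 kcal/mol for the barrier in electronic energy above the separated molecules at ωB97M-V/def2-TZVP//B3LYP-D3(BJ)/def2-SVP in the gas phase came out 0.9 kcal/mol too high, which counts as a hit.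

Other kinds of energy can be quoted for the same saddle point. Zero-point energy is the vibrational energy that a molecule keeps even in its lowest vibrational state. With this term included, the barrier stands as a 16.2 kcal/mol barrier above the separated molecules, in electronic energy with zero-point energy at ωB97M-V/def2-TZVP//B3LYP-D3(BJ)/def2-SVP in the gas phase. Enthalpy is the next kind of energy, and it brings a 15.8 kcal/mol barrier above the separated molecules, in enthalpy at ωB97M-V/def2-TZVP//B3LYP-D3(BJ)/def2-SVP in the gas phase. Free energy comes next, where the harmonic treatment yields a 28.5 kcal/mol barrier above the separated molecules, in free energy (harmonic, 1 atm) at ωB97M-V/def2-TZVP//B3LYP-D3(BJ)/def2-SVP in the gas phase. The treatment of the low modes after Grimme gives a 30.2 kcal/mol barrier above the separated molecules, in free energy (low modes after Grimme, 1 atm) at ωB97M-V/def2-TZVP//B3LYP-D3(BJ)/def2-SVP in the gas phase. Taken at the other standard state, the same two treatments give a 26.6 kcal/mol barrier above the separated molecules, in free energy (harmonic, 1 M) at ωB97M-V/def2-TZVP//B3LYP-D3(BJ)/def2-SVP in the gas phase and a 28.3 kcal/mol barrier above the separated molecules, in free energy (low modes after Grimme, 1 M) at ωB97M-V/def2-TZVP//B3LYP-D3(BJ)/def2-SVP in the gas phase.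

So far every barrier has been counted from the separated molecules. The other zero is the complex of the two partners. Counted from there, the saddle point stands as a 19.6 kcal/mol barrier above the complex of the two partners, in electronic energy at ωB97M-V/def2-TZVP//B3LYP-D3(BJ)/def2-SVP in the gas phase. Enthalpy on this zero gives an 18.9 kcal/mol barrier above the complex of the two partners, in enthalpy at ωB97M-V/def2-TZVP//B3LYP-D3(BJ)/def2-SVP in the gas phase. The low-mode treatment on this zero gives a 21.4 kcal/mol barrier above the complex of the two partners, in free energy (low modes after Grimme, 1 atm) at ωB97M-V/def2-TZVP//B3LYP-D3(BJ)/def2-SVP in the gas phase.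

What remains is where the step leads. The path ends with a -22.3 kcal/mol reaction energy between the minima at the two ends of the path, in electronic energy at ωB97M-V/def2-TZVP//B3LYP-D3(BJ)/def2-SVP in the gas phase. The two sides also show a -27.1 kcal/mol reaction energy between the separate, relaxed molecules of the two sides, in electronic energy at ωB97M-V/def2-TZVP//B3LYP-D3(BJ)/def2-SVP in the gas phase. For that last quantity, the blind forecast of -26.0 kcal/mol for the reaction energy in electronic energy between the separate, relaxed molecules of the two sides at ωB97M-V/def2-TZVP//B3LYP-D3(BJ)/def2-SVP in the gas phase came out 1.1 kcal/mol too high, which counts as a hit.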